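`c1cc(C[S:2][O:8][CH2:3][C:4]#[CH:6])ccn1`

The ring of five atoms in which the bonds change runs S2, O8, C3, C4, C6 and back to S2, in the reaction `c1cc(C[S:2][O:8][CH2:3][C:4]#[CH:6])ccn1>>c1cc(C[S@@:2]([CH:6]=[C:4]=[CH2:3])=[O:8])ccn1`. In the starting molecule, S2 is bonded to O8, and O8 to the methylene carbon C3. C3 carries two hydrogens and is joined to C4, which has a carbon-carbon triple bond to the terminal carbon C6, and C6 bears one hydrogen. On its other side, S2 carries a second methylene group, which stands on a pyridine ring at the ring carbon opposite the ring nitrogen. C6-S2 forms and C3-O8 breaks. C6-C4 drops to a double bond and C4-C3 rises to a double bond, leaving the three carbons in a row joined by two double bonds, with C3 now a methylene end and C6 bearing sulfur and its one hydrogen. O8-S2 rises to a double bond, and S2 now bears O8, C6 and the methylene group on the pyridine ring.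

This reaction's class has a card (the numbers of one class's reactions, counted together), which rests on 38 reactions of our own computing; each is, as drawn, a [2,3]-sigmatropic rearrangement of a propargylic sulfenate to an allenyl sulfoxide; these reactions all start from a prop-2-ynyl sulfenate whose sulfur stands on a CH2 group. Measured from the minimum at the reactant end of the path, every barrier here is an electronic energy at ωB97M-V/def2-TZVP//B3LYP-D3(BJ)/def2-SVP in the gas phase. With 23.1 kcal/mol as their median, eight of ten of the card's barriers fall between 22.3 kcal/mol and 24.0 kcal/mol. For a member left out, the estimate by the others' median lies 0.5 kcal/mol from its calculated barrier on the mean; it comes within two kcal/mol for 100% of the members. Left out in its turn, this reaction is given 23.1 kcal/mol. This reaction's own calculation finds a barrier of 24.0 kcal/mol. The range of eight in ten of the card's barriers has this one at its upper edge, within 0.1 kcal/mol of that end. The estimate missed by 0.9 kcal/mol, too low; that is larger than the card's mean error of 0.5 kcal/mol. At the saddle point, C6-S2 measures 2.27 Å to 2.37 Å in eight of ten of the card's reactions, 2.31 Å by the card's estimate and 2.35 Å in the calculation; C3-O8 measures 1.83 Å to 1.94 Å in eight of ten of the card's reactions, 1.87 Å by the card's estimate and 1.87 Å in the calculation.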